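The bonds to be broken in `CO[C@@H]1[C@@H]([N+](=O)[O-])[C@:6]2(C)[N:3]=[N:7][C@H:9]1[N:1]=[N:4]2>>CO[C@@H]1[C@@H]([N+](=O)[O-])[C:6](C)=[N:3][N:7]=[CH:9]1.[N:1]#[N:4]` are C6-N4 and N1-C9, and no new bond joins atoms that were apart. In the reactant, C6 carries the methyl group and C9 a hydrogen. These two bridgehead carbons are linked by three bridges: the pair N3 and N7, the pair N1 and N4, and a pair of ring carbons. The carbon next to C6 bears the nitro group, and the carbon next to C9 bears the methoxy group. Once C6-N4 and N1-C9 are gone, N1 and N4 leave as dinitrogen, and N4-N1 rises to a triple bond. What stays is a six-membered ring of C6, N3, N7, C9 and the two substituted carbons. In that ring, C6-N3 and C9-N7 rise to double bonds, and N7-N3 drops to a single bond. The step drawn here, read from left to right, is a retro-Diels-Alder loss of dinitrogen from the bicyclic adduct of an azine and an alkene. How high is the barrier to this step, what does the reaction energy come to, and how far do these numbers differ from level to level? The saddle point and the minima on both sides were optimised at B3LYP-D3(BJ)/def2-SVP in the gas phase, and every other level here is a single point on those geometries. Read every energy as electronic energy at B3LYP-D3(BJ)/def2-SVP in the gas phase unless the sentence names something else, and every barrier as measured from the reactant at its lowest located minimum. On this footing the step has to pass an 8.9 kcal/mol barrier at B3LYP-D3(BJ)/def2-SVP in the gas phase, in electronic energy, above the reactant at its lowest located minimum. The step as a whole comes to a reaction energy of -34.0 kcal/mol at B3LYP-D3(BJ)/def2-SVP in the gas phase, in electronic energy, between the separate, relaxed molecules of the two sides. The next level to take up is M06-2X/6-31G(d). The saddle point now stands at an 11.9 kcal/mol barrier at M06-2X/6-31G(d)//B3LYP-D3(BJ)/def2-SVP in the gas phase, in electronic energy, above the reactant at its lowest located minimum, and the step as a whole is assigned a reaction energy of -33.6 kcal/mol at M06-2X/6-31G(d)//B3LYP-D3(BJ)/def2-SVP in the gas phase, in electronic energy, between the separate, relaxed molecules of the two sides. Set against B3LYP-D3(BJ)/def2-SVP, M06-2X/6-31G(d)//B3LYP-D3(BJ)/def2-SVP raises the barrier, counted from the reactant at its lowest located minimum, by 3.0 kcal/mol, both in electronic energy in the gas phase. The same geometries then go to M06-2X/6-311+G(d,p). The calculation there yields an 11.0 kcal/mol barrier at M06-2X/6-311+G(d,p)//B3LYP-D3(BJ)/def2-SVP in the gas phase, in electronic energy, above the reactant at its lowest located minimum. For the step as a whole it yields a reaction energy of -38.2 kcal/mol at M06-2X/6-311+G(d,p)//B3LYP-D3(BJ)/def2-SVP in the gas phase, in electronic energy, between the separate, relaxed molecules of the two sides. Set against B3LYP-D3(BJ)/def2-SVP, M06-2X/6-311+G(d,p)//B3LYP-D3(BJ)/def2-SVP raises the barrier, counted from the reactant at its lowest located minimum, by 2.1 kcal/mol, both in electronic energy in the gas phase.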